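`COc1ccc([N:2]=[N+:6]=[N-:5])cc1.C[C:8]1=[CH:3]C1`

Let us draw the ring in which the bonds change: at the saddle point the reacting atoms N2, N6, N5, C3 and C8 form a ring of five atoms. The three nitrogens come from the azide `COc1ccc([N:2]=[N+:6]=[N-:5])cc1`, where N2 carries the methoxyphenyl group and N5 is the free end. The two carbons come from the cyclopropene `C[C:8]1=[CH:3]C1`, where C8 bears the methyl group and C3 a hydrogen. Two new bonds are needed. N2-C8 forms, and N5-C3 forms. In the drawing, C8-C3 and N2-N6 each drop to a single bond, and what we get is `COc1ccc([N:2]2[N:6]=[N:5][C@H:3]3C[C@@:8]23C)cc1`, with the three-membered carbon ring still in place beside the new ring.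

Now we want a height for this step, and we need a convention before we write anything on the board: barriers are counted from the separated molecules; unless something else is named they are given in electronic energy, in the gas phase, at B3LYP-D3(BJ)/def2-SVP. That level is also the one at which we located the saddle point and the minima on both sides; every other level is a single point on those structures.

How much does the barrier depend on the level we name? We go through the other levels one at a time, keeping the geometry's own level as our point of reference. We begin with the same name and the other basis set: set against B3LYP-D3(BJ)/def2-SVP, B3LYP-D3(BJ)/def2-TZVP//B3LYP-D3(BJ)/def2-SVP raises the barrier, counted from the separated molecules, by 3.1 kcal/mol, both in electronic energy in the gas phase. Next on the board, set against B3LYP-D3(BJ)/def2-SVP, M06-2X/def2-TZVP//B3LYP-D3(BJ)/def2-SVP raises the barrier, counted from the separated molecules, by 7.9 kcal/mol, both in electronic energy in the gas phase. Then, set against B3LYP-D3(BJ)/def2-SVP, PBE0-D3(BJ)/def2-TZVP//B3LYP-D3(BJ)/def2-SVP raises the barrier, counted from the separated molecules, by 3.0 kcal/mol, both in electronic energy in the gas phase. For the fourth level, set against B3LYP-D3(BJ)/def2-SVP, ωB97M-V/def2-TZVP//B3LYP-D3(BJ)/def2-SVP raises the barrier, counted from the separated molecules, by 5.3 kcal/mol, both in electronic energy in the gas phase. And for the remaining one, set against B3LYP-D3(BJ)/def2-SVP, ωB97X-D/def2-SVP//B3LYP-D3(BJ)/def2-SVP raises the barrier, counted from the separated molecules, by 3.9 kcal/mol, both in electronic energy in the gas phase.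

What are the barriers themselves, written side by side? In our calculations, with the saddle point and the minima on both sides kept as optimised at B3LYP-D3(BJ)/def2-SVP, the barrier in electronic energy above the separated molecules in the gas phase comes to 9.1 kcal/mol at B3LYP-D3(BJ)/def2-SVP, 12.2 kcal/mol at B3LYP-D3(BJ)/def2-TZVP, 17.0 kcal/mol at M06-2X/def2-TZVP, 12.1 kcal/mol at PBE0-D3(BJ)/def2-TZVP, 14.4 kcal/mol at ωB97M-V/def2-TZVP and 13.0 kcal/mol at ωB97X-D/def2-SVP.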